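`[H]/[N:1]=[CH:4]/OC(N)=O`

For the step that has to make N1-H4 and break C4-H4, what is the barrier in two kinds of calculation, where does it stand among the steps like it, and what allowance does a next such step need? The reaction as drawn is `[H]/[N:1]=[CH:4]/OC(N)=O>>NC(=O)O[C-:4]=[NH2+:1]`. This step is classed by the bonds that change in it: a hydrogen-nitrogen bond forms and a carbon-hydrogen bond breaks; the other members are steps that start from one molecule, taken from two public data sets and computed anew, that share this pattern. The class takes in which changing bonds share an atom and leaves out all else in a structure; in size the members go up to 9 non-hydrogen atoms. The reactant is one neutral, open-chain molecule with six non-hydrogen atoms and no ring. N1 and C4 are joined by a double bond. Besides that bond, N1 carries one unnamed hydrogen and no other group. C4 carries H4 and one oxygen. That oxygen links C4 to a carbonyl carbon, and this carbon also bears an amino group, giving a carbamoyl group on the oxygen. The two reacting atoms are neighbours, and H4 is the atom shared by the two changing bonds: C4-H4 breaks, N1-H4 forms, and one hydrogen passes from carbon to nitrogen within the molecule. In the product N1 bears two hydrogens, the former H4 and the one it already had, and a formal positive charge. C4 bears no hydrogen and a formal negative charge, with bonds to N1 and to the oxygen alone. The geometries come from B3LYP-D3(BJ)/def2-SVP; the barriers, electronic energies in the gas phase, count from the minimum at the reactant end of the path. -2.3 kcal/mol: by so much this step's barrier moves from B3LYP-D3(BJ)/def2-SVP, 87.0 kcal/mol, to ωB97M-V/def2-TZVP, 84.7 kcal/mol. The class's own record, 223 steps computed alike: a median move of -0.8 kcal/mol, eight of ten from -2.2 kcal/mol to +1.9 kcal/mol: this step lies under the lower end of that span. Here the allowance outweighs the class's median move, -0.8 kcal/mol; what carries over to a next step computed alike is the barrier at B3LYP-D3(BJ)/def2-SVP plus the class's median, with an allowance of 2.7 kcal/mol, as an estimate of the barrier at ωB97M-V/def2-TZVP: the sum lay that near in eight of ten or more of the steps counted. If nothing is added, this step's barrier at B3LYP-D3(BJ)/def2-SVP is 2.3 kcal/mol off the one at ωB97M-V/def2-TZVP; the sum with the median, 86.2 kcal/mol, is 1.5 kcal/mol off, within the allowance; that allowance is the span's longer side from the median: a step can lie beyond the end nearer the median and within the allowance. The 223 steps counted include this step.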